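Which bonds have to be made and broken here, and between which labelled atoms? Look at the reaction as drawn: `F[C:2]F.CN(C)C(=O)[CH:9]=[C:6](C)C>>CN(C)C(=O)[C@H:9]1[C:2](F)(F)[C:6]1(C)C`. The step drawn here, read from left to right, is an addition of a singlet carbene to an alkene (cyclopropanation).

What do you have on the left? Two molecules. The first is the carbene, a lone carbon, C2, carrying two fluorine atoms and nothing else. The second is the alkene, and you find its double bond between C6 and C9. What sits on those two carbons? C6 carries two methyl groups. C9 carries one hydrogen and the dimethylamide group, attached through its carbonyl carbon. And on the right? One molecule, a cyclopropane whose three ring atoms are C2, C6 and C9. Now count the changes. Two bonds are new: C2-C6 forms and C2-C9 forms, each running from the carbene carbon to one end of the alkene. Which bond is gone? None disappears outright: C6-C9 drops to a single bond. What does the drawing add on the right? C9 now has a defined configuration, with its four different neighbours being the hydrogen, the dimethylamide group, C2 and C6.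

The comparison is of electronic energies in the gas phase; a reaction energy is the difference between the separate, relaxed molecules of the two sides; the geometries come from B3LYP-D3(BJ)/def2-SVP and stay the same at both levels. This step's reaction energy reads -54.9 kcal/mol at B3LYP-D3(BJ)/def2-SVP and -49.9 kcal/mol at ωB97M-V/def2-TZVP; the shift is +5.0 kcal/mol. Among the 153 steps counted for this class, the same change of level shifts the reaction energy by +5.1 kcal/mol in the median, by +3.3 kcal/mol to +5.7 kcal/mol in eight of ten; among those counted, this step lies inside that span. For a further step of this class, the reaction energy at ωB97M-V/def2-TZVP is estimated as the one at B3LYP-D3(BJ)/def2-SVP plus 5.1 kcal/mol, give or take 1.8 kcal/mol, as far as that span reaches from the median; such a margin covers the move from one level to the other and says nothing of the error left at the second. Worked on this step, -54.9 kcal/mol plus 5.1 kcal/mol makes -49.8 kcal/mol, against -49.9 kcal/mol at ωB97M-V/def2-TZVP, a gap of 0.1 kcal/mol, inside the margin; if the 5.1 kcal/mol is left out, the gap comes to 5.0 kcal/mol.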